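Faced with `C[C:1](C)(/[CH:9]=[CH:2]/[N+](=O)[O-])[O:5][C:4]#[N:3]>>C[C:1](C)=[CH:9][C@@H:2]([N+](=O)[O-])[N:3]=[C:4]=[O:5]`, the forecaster pictured a single concerted shift across a six-atom array. The step drawn here, read from left to right, is a [3,3]-sigmatropic rearrangement of an allylic cyanate or thiocyanate to an isocyanate or isothiocyanate. The drawing fixes the connectivity. In the reactant, C1 bears two methyl groups and O5, and it is joined to C9. C9 is doubly bonded to C2, which bears the nitro group. O5 is singly bonded to C4, and C4 is triply bonded to N3. In the product, C2 bears the nitro group, a hydrogen and N3, while C1 still bears its two methyl groups. The new bond N3-C2 forms and O5-C1 breaks. C1-C9 rises to a double bond, C9-C2 drops to a single bond, N3-C4 drops to a double bond, and C4-O5 rises to a double bond. The reacting atoms C1, C9, C2, N3, C4 and O5 form a ring of six atoms at the transition state.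

The forecaster judged this shift an easy one because it expected the isocyanate to be much more stable than the cyanate. It also reasoned that the breaking alkyl-oxygen bond would be weak. The forecaster expected the two methyl groups to assist that cleavage through tertiary allylic character building on C1. O5-C1 should therefore be strongly stretched at the transition state. The nitro group on C2 should withdraw density from the allyl fragment and should make the developing cationic character less comfortable. The forecaster argued that these substituents would push the transition state toward a dissociative shape with bond breaking running ahead of bond forming. It also reasoned that they would raise the barrier above that of a plain allyl cyanate. The energy released on forming the isocyanate and the more substituted alkene should pull the transition state toward the reactant side. The stretched breaking bond should balance that pull. The forecaster concluded that the transition state would be central. It guessed a value for the barrier and a length for each of N3-C2 and O5-C1.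

Here the level is ωB97M-V/def2-TZVP//B3LYP-D3(BJ)/def2-SVP in the gas phase, energies are told in electronic energy and a barrier is measured from the reactant at its lowest located minimum, save where something else is named. The overall step carries a reaction energy of -26.3 kcal/mol at ωB97M-V/def2-TZVP//B3LYP-D3(BJ)/def2-SVP in the gas phase, in electronic energy, between the reactant and the product, each at its lowest located minimum. The calculation puts the passage over the saddle point at a barrier of 21.1 kcal/mol at ωB97M-V/def2-TZVP//B3LYP-D3(BJ)/def2-SVP in the gas phase, in electronic energy, above the reactant at its lowest located minimum. The blind forecast of 22.0 kcal/mol for the barrier in electronic energy above the reactant at its lowest located minimum at ωB97M-V/def2-TZVP//B3LYP-D3(BJ)/def2-SVP in the gas phase lies 0.9 kcal/mol over the calculated value and counts as a hit.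

Geometry comes next. The optimised structures give O5-C1 at 1.49 Å at the reactant end of the path and O5-C1 at 2.10 Å at the transition state. The forecast of 2.05 Å for O5-C1 is 0.05 Å shorter than the calculated value and counts as a hit. The path shows the forming bond as N3-C2 at 1.41 Å at the product end of the path and N3-C2 at 2.42 Å at the transition state. The forecast of 2.25 Å for N3-C2 is 0.17 Å shorter than the calculated value.

The bond orders are of Wiberg's kind, in the IAO basis and the charges are IAO charges, at B3LYP-D3(BJ)/def2-SVP. The saddle point carries N3-C2 with a bond order of 0.17 at the transition state and O5-C1 with a bond order of 0.28. The cyanate unit has C4-O5 with a bond order of 1.53 and N3-C4 with a bond order of 2.36. The allyl fragment has C1-C9 with a bond order of 1.29 and C9-C2 with a bond order of 1.59. O5 carries -0.30 e on O5 at the reactant end of the path and -0.40 e on O5 at the transition state. N3 carries -0.31 e on N3 at the reactant end of the path and -0.40 e on N3 at the transition state.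

How far has each bond come? N3-C2 has made 16% of its change in bond order. O5-C1 has made 65% of its change in bond order. At the transition state, O5-C1 is further along than N3-C2. The two forming and breaking bonds have made 41% of their change in bond order on average at the transition state. The structure has a synchronicity of 0.40 at the transition state. The path has a single stage. The blind forecast that the transition state would be central holds: the saddle point is central.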